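In the reaction as drawn, `FC(F)(F)/[CH:2]=[CH:6]/[CH:8]=[CH:7]/COC[CH:3]=[CH2:1]>>FC(F)(F)[C@H:2]1[CH2:1][C@H:3]2COC[C@H:7]2[CH:8]=[CH:6]1`, the trifluoromethyl group sits on C2, one end of the four-carbon unit C2, C6, C8, C7. C6 and C8 carry only hydrogen. C7 carries a methylene that runs through the ether oxygen and a second methylene to C3. C1 is a bare methylene end, double-bonded to C3.

As drawn, from left to right, this step is an intramolecular Diels-Alder reaction.

C7-C3 and C2-C1 form in this step. C8-C6 rises to a double bond. C3-C1, C7-C8 and C6-C2 each drop to a single bond. The product holds a six-membered carbon ring fused to a five-membered ring that contains the oxygen. The transition state in question has a cis ring fusion.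

What should a chemist make of this from the drawing alone? The forecaster reasoned that the trifluoromethyl group would pull electron density out of the diene. The forecaster argued that a plain vinyl partner would give only a weak electronic match. The three-atom ether link should hold the reacting ends close, and the cis fusion should cost only a small penalty for distorting that link. The forecaster concluded that these points would fix the height of the barrier. The forecaster reasoned that trading two pi bonds for two sigma bonds should release plenty of energy. The new five-membered ring, the lost conjugation at the trifluoromethyl end and some eclipsing should give part of it back. The forecaster concluded that the step would still be clearly downhill.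

Now for the numbers. What follows is electronic energy at ωB97M-V/def2-TZVP on geometries from B3LYP-D3(BJ)/def2-SVP in the gas phase, with each barrier counted from the reactant at its lowest located minimum, wherever nothing else is named. The saddle point stands at a 25.5 kcal/mol barrier above the reactant at its lowest located minimum, in electronic energy at ωB97M-V/def2-TZVP//B3LYP-D3(BJ)/def2-SVP in the gas phase. The blind forecast of 27.0 kcal/mol for the barrier in electronic energy above the reactant at its lowest located minimum at ωB97M-V/def2-TZVP//B3LYP-D3(BJ)/def2-SVP in the gas phase lies 1.5 kcal/mol over the calculated value and counts as a hit.

That is one way of quoting the barrier of this one saddle point. Adding zero-point energy gives a 26.4 kcal/mol barrier above the reactant at its lowest located minimum, in electronic energy with zero-point energy at ωB97M-V/def2-TZVP//B3LYP-D3(BJ)/def2-SVP in the gas phase. Enthalpy gives a 25.1 kcal/mol barrier above the reactant at its lowest located minimum, in enthalpy at ωB97M-V/def2-TZVP//B3LYP-D3(BJ)/def2-SVP in the gas phase. Free energy gives a 29.4 kcal/mol barrier above the reactant at its lowest located minimum, in free energy (harmonic, 1 atm) at ωB97M-V/def2-TZVP//B3LYP-D3(BJ)/def2-SVP in the gas phase. Treating the low modes after Grimme gives a 28.4 kcal/mol barrier above the reactant at its lowest located minimum, in free energy (low modes after Grimme, 1 atm) at ωB97M-V/def2-TZVP//B3LYP-D3(BJ)/def2-SVP in the gas phase. The standard state of a free energy for a dissolved species is the reference concentration, unit molarity, at which every species is counted. On that footing the calculation has a 29.4 kcal/mol barrier above the reactant at its lowest located minimum, in free energy (harmonic, 1 M) at ωB97M-V/def2-TZVP//B3LYP-D3(BJ)/def2-SVP in the gas phase, and with the low-mode treatment a 28.4 kcal/mol barrier above the reactant at its lowest located minimum, in free energy (low modes after Grimme, 1 M) at ωB97M-V/def2-TZVP//B3LYP-D3(BJ)/def2-SVP in the gas phase.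

Now keep the geometries and change the method: the barrier in electronic energy above the reactant at its lowest located minimum in the gas phase, always with the saddle point and the minima on both sides as optimised at B3LYP-D3(BJ)/def2-SVP, comes to 20.7 kcal/mol at B3LYP-D3(BJ)/def2-SVP, 26.0 kcal/mol at B3LYP/6-31G(d), 26.7 kcal/mol at ωB97X-D/def2-TZVP and 25.5 kcal/mol at ωB97M-V/def2-TZVP. With B3LYP-D3(BJ)/def2-SVP as the reference, B3LYP/6-31G(d)//B3LYP-D3(BJ)/def2-SVP gives a barrier, counted from the reactant at its lowest located minimum, that is 5.3 kcal/mol higher, in electronic energy in the gas phase. Likewise, with B3LYP-D3(BJ)/def2-SVP as the reference, ωB97X-D/def2-TZVP//B3LYP-D3(BJ)/def2-SVP gives a barrier, counted from the reactant at its lowest located minimum, that is 6.0 kcal/mol higher, in electronic energy in the gas phase.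

Where does the step lead? The path has a reaction energy of -45.3 kcal/mol between the minima at the two ends of the path, in electronic energy at ωB97M-V/def2-TZVP//B3LYP-D3(BJ)/def2-SVP in the gas phase. It also has a reaction energy of -42.1 kcal/mol between the minima at the two ends of the path, in electronic energy at B3LYP-D3(BJ)/def2-SVP in the gas phase. Reactant and product give a reaction energy of -41.6 kcal/mol between the reactant and the product, each at its lowest located minimum, in electronic energy at ωB97M-V/def2-TZVP//B3LYP-D3(BJ)/def2-SVP in the gas phase. Concerning the overall energy, the blind forecast of -34.0 kcal/mol for the reaction energy in electronic energy between the reactant and the product, each at its lowest located minimum at ωB97M-V/def2-TZVP//B3LYP-D3(BJ)/def2-SVP in the gas phase lies 7.6 kcal/mol over the calculated value.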